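The question is how high the barrier of the step `O=[C:3]1[C@H:9]2C[C@H](c3nccs3)[C@H:4]([CH:7]=[CH:2]2)[O:8]1>>O=[C:3]=[O:8].c1csc([C@H]2C[CH:9]=[CH:2][CH:7]=[CH:4]2)n1` stands, and from where that height is counted.

In the reactant, an ester group bridges the carbon ring: its carbonyl carbon C3 is bonded to C9, and its ring oxygen O8 is bonded to C4. C7 and C2 carry the ring's double bond, with C7 next to C4 and C2 next to C9. A thiazolyl group stands on the saturated carbon next to C4, and a methylene group joins that carbon to C9. Read across the arrow, C9-C3 breaks and C4-O8 breaks, and carbon dioxide leaves. C9-C2 rises to a double bond, C7-C4 rises to a double bond, O8-C3 rises to a double bond and C2-C7 drops to a single bond. The ring diene that remains still carries the thiazolyl group. The step drawn here, read from left to right, is a retro-Diels-Alder loss of carbon dioxide from the bicyclic adduct of a 2-pyrone and an alkene.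

From the structures alone, the forecaster reasoned that the thiazolyl group would perturb the barrier only slightly. The forecaster judged the group to be out of conjugation with both breaking bonds. The forecaster expected the loss of the bridge to relieve the bicyclic framework and to lower the barrier. The forecaster expected the reaction to run downhill, since carbon dioxide should be very stable and the framework should be relieved. The forecaster reasoned that the product diene would limit the gain.

To answer in numbers, the level is ωB97M-V/def2-TZVP//B3LYP-D3(BJ)/def2-SVP in the gas phase, the energies are given in electronic energy and a barrier is counted from the reactant at its lowest located minimum, unless something else is named. The calculation gives a barrier of 39.3 kcal/mol above the reactant at its lowest located minimum, in electronic energy at ωB97M-V/def2-TZVP//B3LYP-D3(BJ)/def2-SVP in the gas phase. The blind forecast of 32.0 kcal/mol for the barrier in electronic energy above the reactant at its lowest located minimum at ωB97M-V/def2-TZVP//B3LYP-D3(BJ)/def2-SVP in the gas phase lies 7.3 kcal/mol under the calculated value.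

The count can also begin on the path itself, and that start yields a barrier of 39.4 kcal/mol above the minimum at the reactant end of the path, in electronic energy at ωB97M-V/def2-TZVP//B3LYP-D3(BJ)/def2-SVP in the gas phase.

Next comes the level of theory, with the geometries kept as they are. Level after level on the same structures (the saddle point and the minima on both sides, from B3LYP-D3(BJ)/def2-SVP), the barrier in electronic energy above the reactant at its lowest located minimum in the gas phase reads 32.5 kcal/mol at B3LYP-D3(BJ)/def2-SVP, 29.6 kcal/mol at B3LYP-D3(BJ)/def2-TZVP, 37.9 kcal/mol at PBE0-D3(BJ)/def2-SVP, 37.1 kcal/mol at ωB97X-D/def2-TZVP and 39.3 kcal/mol at ωB97M-V/def2-TZVP. First, set against B3LYP-D3(BJ)/def2-SVP, B3LYP-D3(BJ)/def2-TZVP//B3LYP-D3(BJ)/def2-SVP lowers the barrier, counted from the reactant at its lowest located minimum, by 2.9 kcal/mol; both barriers are in electronic energy in the gas phase. Next, set against B3LYP-D3(BJ)/def2-SVP, PBE0-D3(BJ)/def2-SVP//B3LYP-D3(BJ)/def2-SVP raises the barrier, counted from the reactant at its lowest located minimum, by 5.4 kcal/mol; both barriers are in electronic energy in the gas phase. Finally, set against B3LYP-D3(BJ)/def2-SVP, ωB97X-D/def2-TZVP//B3LYP-D3(BJ)/def2-SVP raises the barrier, counted from the reactant at its lowest located minimum, by 4.6 kcal/mol; both barriers are in electronic energy in the gas phase.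

What remains is where the step leads. The step ends at a reaction energy of -3.9 kcal/mol between the minima at the two ends of the path, in electronic energy at ωB97M-V/def2-TZVP//B3LYP-D3(BJ)/def2-SVP in the gas phase. The same two minima have a reaction energy of -6.6 kcal/mol between the minima at the two ends of the path, in electronic energy at B3LYP-D3(BJ)/def2-SVP in the gas phase. The two sides show a reaction energy of -2.3 kcal/mol between the separate, relaxed molecules of the two sides, in electronic energy at ωB97M-V/def2-TZVP//B3LYP-D3(BJ)/def2-SVP in the gas phase. The blind forecast of -12.0 kcal/mol for the reaction energy in electronic energy between the separate, relaxed molecules of the two sides at ωB97M-V/def2-TZVP//B3LYP-D3(BJ)/def2-SVP in the gas phase lies 9.7 kcal/mol under the calculated value.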